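`CC[C:1](C)=[C:2]=O.CC(C)[CH:5]=[O:4]`

What happens to the barrier of the ketene and aldehyde ring closure when the ethyl group on C1 is replaced by a chlorine atom?

Let us begin with the drawings, which you can read without any computer. The ethyl ketene is `CC[C:1](C)=[C:2]=O`: C1 carries a methyl and an ethyl group and is double-bonded to C2, which carries the ketene oxygen. The chloro ketene is `C[C:1](Cl)=[C:2]=O`: C1 carries the same methyl group and a chlorine atom. The partner in both reactions is the aldehyde `CC(C)[CH:5]=[O:4]`, in which C5 bears an isopropyl group and a hydrogen and is double-bonded to O4. The new bonds are C1-C5 and C2-O4, while C1-C2 and C5-O4 each drop to a single bond. The ethyl product `CC[C@:1]1(C)[C:2](=O)[O:4][C@H:5]1C(C)C` holds a four-membered ring. The group that varies stands directly on a reacting atom, the one at which C1-C5 forms.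

Now for what the structures alone suggested. The forecaster reasoned that the approach of O4 to C2 would control the step, and that anything leaving C2 poorer in electrons should lower the barrier. It reasoned that the chlorine would withdraw electron density and leave the ketene more open to the oxygen lone pair. It expected the chlorine to stabilise the negative charge developing over C1 and C2 as well. The ethyl group was thought to do the opposite, donating electron density and making the ketene less willing to accept the oxygen. The forecaster judged that the ethyl group beside the methyl would hinder the approach of C5 to C1, and that this weaker effect would point the same way. The forecaster concluded that the chloro ketene should have the lower barrier, and it guessed a size for the gap between the two.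

Unless something else is named, an energy here is an electronic energy at ωB97M-V/def2-TZVP on geometries from B3LYP-D3(BJ)/def2-SVP in the gas phase, and a barrier is counted from the separated molecules. On the direction of the effect, the blind forecast that the chloro member would have the lower barrier holds: the barrier in electronic energy above the separated molecules at ωB97M-V/def2-TZVP//B3LYP-D3(BJ)/def2-SVP in the gas phase for the chloro member, 19.9 kcal/mol, is lower than that for the ethyl member, 25.1 kcal/mol. As for the size, the blind forecast of 4.0 kcal/mol for the gap by which the chloro member would lie below the other, both barriers taken in electronic energy above the separated molecules at ωB97M-V/def2-TZVP//B3LYP-D3(BJ)/def2-SVP in the gas phase, came out 1.2 kcal/mol too small, which counts as a hit. Put as one difference, the barrier in electronic energy above the separated molecules at ωB97M-V/def2-TZVP//B3LYP-D3(BJ)/def2-SVP in the gas phase of the ethyl member lies 5.2 kcal/mol above that of the chloro member.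

Now look at the transition state of each member, and keep C1 in mind. The bond to ask about next is C1-C5, at the atom with the changed group, and then C2-O4. To follow how far a bond has come, we need one definition: by bond order is meant the Wiberg bond order in the IAO basis, at B3LYP-D3(BJ)/def2-SVP. Across the pair, the two members are about the same in the mean share of their change in bond order that the two forming bonds have made, the share of its change in bond order that C1-C5 has made and the share of its change in bond order that C2-O4 has made, all at the transition state. The transition state is early in both members. How evenly do the two forming bonds move? The optimised structures have a synchronicity of 0.88 at the transition state of the ethyl member and a synchronicity of 0.83 at the transition state of the chloro member.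

Then look to where the step ends, at the two ring products. There, the reaction energy in electronic energy between the separate, relaxed molecules of the two sides at ωB97M-V/def2-TZVP//B3LYP-D3(BJ)/def2-SVP in the gas phase for the chloro member, -39.7 kcal/mol, is lower than that for the ethyl member, -36.2 kcal/mol. Finally, for the method behind the geometries, the barrier in electronic energy above the separated molecules at B3LYP-D3(BJ)/def2-SVP in the gas phase for the chloro member, 16.5 kcal/mol, is lower than that for the ethyl member, 21.7 kcal/mol.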